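The bonds to make in `O=C1CC[N+:4](=[CH2:5])[N-:7]1.C[C:3]#[C:8]c1ccccc1F>>C[C:3]1=[C:8](c2ccccc2F)[N:7]2C(=O)CC[N:4]2[CH2:5]1` are C5-C3 and N7-C8, and none is cut outright: C5-N4 drops to a single bond and C3-C8 drops to a double bond. As drawn, from left to right, this step is a 1,3-dipolar cycloaddition of an azomethine imine to an alkyne.

The first molecule on the left, `[CH2:5]=[N+:4]1CCC(=O)[N-:7]1`, is a five-membered ring of N4, N7, a carbonyl carbon and two methylene carbons. N7 carries the negative charge and is bonded to N4 and to the carbonyl carbon. N4 carries the positive charge and holds C5, a methylene end outside the ring, by a double bond. The second molecule, `C[C:3]#[C:8]c1ccccc1F`, is an internal alkyne: C3 carries a methyl group, and C8 carries a phenyl ring with fluorine on the ring carbon next to the one attached to C8.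

The product, `C[C:3]1=[C:8](c2ccccc2F)[N:7]2C(=O)CC[N:4]2[CH2:5]1`, is a neutral molecule with two five-membered rings that share N4 and N7. The new ring is made up of C5, C3, C8, N7 and N4. C5 is now a ring methylene between N4 and C3. C3 bears the methyl group, and C8 bears the fluorophenyl ring and N7. N7 has three single bonds, to C8, N4 and the carbonyl carbon, and N4 has three single bonds, to C5, N7 and a ring methylene carbon.

The energies are electronic, in the gas phase; reaction energies are differences between the separate, relaxed molecules of the two sides; one set of geometries, optimised at B3LYP-D3(BJ)/def2-SVP, serves both levels. This step's reaction energy reads -51.9 kcal/mol at M06-2X/def2-TZVP and -56.5 kcal/mol at ωB97M-V/def2-TZVP: a shift of -4.6 kcal/mol. In this class, with 448 steps counted, the shift has its median at -3.5 kcal/mol; -4.1 kcal/mol to -2.6 kcal/mol holds eight of ten; this step is among those counted and lies under that span. For a further step of this class, its reaction energy at M06-2X/def2-TZVP less 3.5 kcal/mol stands for the one at ωB97M-V/def2-TZVP, allowing 0.9 kcal/mol, as far as that span reaches from the median; that margin is on the change of level alone. Worked on this step, -51.9 kcal/mol less 3.5 kcal/mol makes -55.4 kcal/mol, against -56.5 kcal/mol at ωB97M-V/def2-TZVP; the two values lie 1.1 kcal/mol apart, outside the margin; without the median shift the two values lie 4.6 kcal/mol apart.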